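In `FC(F)(F)/[CH:5]=[CH:1]/[CH:2]=[CH2:8].Clc1ccccc1[CH:4]=[O:3]>>FC(F)(F)[C@@H:5]1[CH:1]=[CH:2][CH2:8][O:3][C@H:4]1c1ccccc1Cl` the bonds to make are C5-C4 and C8-O3. What gets broken is one part of each double bond: C4-O3, the carbonyl of the aldehyde, drops to a single bond, C5-C1 and C2-C8 each drop to a single bond, and C1-C2 rises to a double bond. As drawn, from left to right, this step is a hetero-Diels-Alder reaction of a diene with a heterodienophile.

Read the drawing as a plan for a ring. The carbon chain C5, C1, C2, C8 is capped by C4 and O3 of the aldehyde, so the product is a six-membered ring holding O3, with its double bond at C1-C2. C5 keeps the trifluoromethyl group, C4 keeps the chlorophenyl ring, and C8, the methylene end of the diene, finishes bonded to O3. C5 and C4 are the two stereocentres of the drawn product.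

The path was located at B3LYP-D3(BJ)/def2-SVP: the saddle point and the minima on both sides were optimised there. The energies at M06-2X/6-311+G(d,p) and ωB97X-D/6-311+G(d,p) are single points on those geometries. At the saddle point the reacting atoms form a ring of six atoms, and the shape is exo.

For someone planning a synthesis around this ring closure, the open questions are plain. How high is the barrier? How far does that number shift from one level to another? And what does the reaction energy come to at each level?

The setting, unless another is named: electronic energy, B3LYP-D3(BJ)/def2-SVP, the gas phase, with a barrier measured from the separated molecules. The shifts come ahead of the barriers themselves. From B3LYP-D3(BJ)/def2-SVP to M06-2X/6-311+G(d,p)//B3LYP-D3(BJ)/def2-SVP the barrier, counted from the separated molecules, rises by 4.3 kcal/mol; both barriers are in electronic energy in the gas phase. The other single-point level comes next: from B3LYP-D3(BJ)/def2-SVP to ωB97X-D/6-311+G(d,p)//B3LYP-D3(BJ)/def2-SVP the barrier, counted from the separated molecules, rises by 7.4 kcal/mol; both barriers are in electronic energy in the gas phase.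

Now the heights themselves, starting with the level of the geometry: keeping the structures of the saddle point and of the minima on both sides as B3LYP-D3(BJ)/def2-SVP gave them, the barrier in electronic energy above the separated molecules in the gas phase is 21.1 kcal/mol at B3LYP-D3(BJ)/def2-SVP, 25.4 kcal/mol at M06-2X/6-311+G(d,p) and 28.5 kcal/mol at ωB97X-D/6-311+G(d,p).

That leaves the product side, where the six-membered ring stands closed. The calculation starts with a reaction energy that comes to -23.5 kcal/mol in electronic energy between the separate, relaxed molecules of the two sides at B3LYP-D3(BJ)/def2-SVP in the gas phase. Next stands a reaction energy that comes to -26.5 kcal/mol in electronic energy between the separate, relaxed molecules of the two sides at M06-2X/6-311+G(d,p)//B3LYP-D3(BJ)/def2-SVP in the gas phase. The third entry is a reaction energy that comes to -23.5 kcal/mol in electronic energy between the separate, relaxed molecules of the two sides at ωB97X-D/6-311+G(d,p)//B3LYP-D3(BJ)/def2-SVP in the gas phase.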